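`C[N+:5](C)([CH2:6][CH3:7])[CH-:3]c1ccoc1`

What does this ammonium ylide do as it breaks up, and how high is the barrier for that step?

Start with what sits on the reacting atoms in the drawing. N5 carries two methyl groups, an ethyl group attached through C6, and the ylide carbon C3; it bears a formal positive charge. C3, next to it, bears a formal negative charge, one hydrogen and a furan ring, attached at a ring carbon that is not bonded to the oxygen. The reaction as drawn is `C[N+:5](C)([CH2:6][CH3:7])[CH-:3]c1ccoc1>>[CH2:7]=[CH2:6].C[N:5](C)[CH2:3]c1ccoc1`.

As drawn, from left to right, this step is an alpha',beta elimination of a free ammonium ylide over five centres, the ylide carbon taking the beta hydrogen, giving an alkene and a tertiary amine.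

C7 is the methyl end of the ethyl group, and H7 is one of its three hydrogens. Two bonds break, H7-C7 and C6-N5, and one forms, H7-C3. C7-C6 rises to a double bond, which gives the alkene `C=C`. In the amine `C[N:5](C)[CH2:3]c1ccoc1`, C3 now bears two hydrogens and no charge, and N5 is a neutral nitrogen with three carbon substituents.

Both barriers are electronic energies in the gas phase, counted from the reactant at its lowest located minimum, on geometries from B3LYP-D3(BJ)/def2-SVP. Between M06-2X/def2-TZVP and ωB97M-V/def2-TZVP this step's barrier moves by +0.9 kcal/mol: from 17.3 kcal/mol to 18.2 kcal/mol. In its class 35 steps are computed alike, median move +0.5 kcal/mol; eight of ten are found in the span from -0.1 kcal/mol to +0.8 kcal/mol: this step lies over the upper end of that span. A small median move, +0.5 kcal/mol: the allowance is what to mind; for a next step computed alike expect the barrier at ωB97M-V/def2-TZVP within 0.6 kcal/mol of its barrier at M06-2X/def2-TZVP plus the class's median: it held in eight of ten or more of these steps. Before anything is added, this step's two barriers stand 0.9 kcal/mol apart; the class's median added gives a sum of 17.8 kcal/mol, 0.4 kcal/mol away: within the allowance; that allowance is the span's longer side from the median: a step can lie beyond the end nearer the median and within the allowance. This step belongs to the 35 steps counted.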